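On seeing the structures, the forecaster thought of a three-atom unit adding across a carbon-carbon double bond to close a ring. That much can be read from the drawing: partner A is `[CH2:1]=[N+:6]([O-:5])CC`, which bears C1, O5 and N6, and partner B is `[CH2:4]=[C:8](C#N)C#N`, which bears C4 and C8. In partner A the chain runs from the methylene carbon C1 through the positively charged N6, which bears an ethyl group, to the negatively charged O5. In partner B the methylene carbon C4 is doubly bonded to C8, and C8 bears both cyano groups. The product `CC[N:6]1[CH2:1][CH2:4][C:8](C#N)(C#N)[O:5]1` is a ring of five atoms in which C1-C4 forms and O5-C8 forms, while the drawn double bonds C1-N6 and C4-C8 each drop to a single bond.

The forecaster reasoned that the two cyano groups on C8 would make C4 the end of the alkene that accepts electrons. It reasoned further that C8 could hold a growing negative charge by spreading it into both cyano groups. The forecaster mistook the unsubstituted C1 for the electron-giving end of partner A, which in a nitrone is the oxygen, and expected that carbon to be helped somewhat by the ethyl group on N6. The forecaster concluded that the contact between C1 and C4 should carry the bond making. The bond from O5 to C8 was expected to come along only because the ring must close, so that the oxygen would still stand at a long distance from C8 at the saddle point. The forecaster therefore expected a short C1-C4 separation and a much longer O5-C8 separation.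

On the energy, the forecaster argued that a small dipole paired with so strong an acceptor should give a low barrier for a cycloaddition. It also expected the reaction to release a good deal of energy. The forecaster inferred that such a step should place its transition state early on the path, with the ring closure and the pyramidalisation at C4 only partly achieved.

Geometry comes before energy. The optimised saddle point, in which the reacting atoms form a ring of five atoms, has a single imaginary frequency of 373i cm-1 and shows a C1-C4 distance of 2.04 Å at the transition state. For this carbon-carbon contact, the forecast of 2.10 Å for C1-C4 was 0.06 Å too long, which counts as a hit. The other new bond is the one to oxygen, and here the saddle point has an O5-C8 distance of 2.42 Å. The forecast of 2.75 Å for O5-C8 was 0.33 Å too long. At the far end of the path the ring is closed, with a C1-C4 distance of 1.54 Å at the product end of the path and an O5-C8 distance of 1.45 Å.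

How far each bond has come is a matter of bond orders, and the charges are IAO charges and the bond orders are of Wiberg's kind, in the IAO basis, at B3LYP-D3(BJ)/def2-SVP. In these terms C1-C4 stands at 46% of its change in bond order at the transition state, and O5-C8 stands at 17% of its change in bond order. The motion along the imaginary mode is divided in the same sense: of the stretching of the two forming bonds in the imaginary mode, C1-C4 makes up 93%. As to the course of the reaction, the path runs in two stages through a single transition state, with no minimum between them. Charge moves between the molecules as well: partner A has given up 0.21 e of charge at the transition state. Averaged over both contacts, the two forming bonds have made 32% of their change in bond order on average at the transition state. Regarding the place of the saddle point on the path, the blind forecast that the transition state would be early holds: the saddle point is early.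

The energies remain, and what follows is electronic energy at ωB97M-V/def2-TZVP on geometries from B3LYP-D3(BJ)/def2-SVP in the gas phase wherever nothing else is named, with each barrier counted from the separated molecules. The ring closure comes with a reaction energy in electronic energy between the separate, relaxed molecules of the two sides at ωB97M-V/def2-TZVP//B3LYP-D3(BJ)/def2-SVP in the gas phase that comes to -29.4 kcal/mol. A division of the climb is available at the level of the geometry, where the 11.8 kcal/mol of electronic energy to distort partner A, the 8.0 kcal/mol of electronic energy to distort partner B and the electronic interaction energy of -22.8 kcal/mol between them add up to the barrier of -3.0 kcal/mol in electronic energy above the separated molecules at B3LYP-D3(BJ)/def2-SVP in the gas phase. For the climb itself the calculation finds a barrier of 4.2 kcal/mol in electronic energy above the separated molecules at ωB97M-V/def2-TZVP//B3LYP-D3(BJ)/def2-SVP in the gas phase. Against this value, the blind forecast of 7.0 kcal/mol for the barrier in electronic energy above the separated molecules at ωB97M-V/def2-TZVP//B3LYP-D3(BJ)/def2-SVP in the gas phase was 2.8 kcal/mol too high.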